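The forecaster could see the drawn structures, the list of bonds that change, and the method to be used; it could see no energy, no distance and no bond order. What lies on the page is `C=[C:6]([O:7]/[C:8](C)=[N:9]\[H])[CH:3]=O`, an imidate whose oxygen O7 sits on a vinyl carbon, C6, that also carries a formyl group. On the other side of the arrow stand three small molecules: `C[C:8]#[N:9]`, `C=[C:6]=[O:7]` and `[CH2:3]=O`. To get there, H9 has to leave N9 and end up on the formyl carbon C3. The C8-O7 bond breaks and the C6-C3 bond breaks. The reacting atoms H9, N9, C8, O7, C6 and C3 make up a ring of six at the transition state.

The forecaster pictured this as one cyclic fragmentation in a single motion. It reasoned that N9 is already doubly bonded to C8, so that pushing H9 off nitrogen should give the nitrile with scant reorganisation. It thought that C3 would take up a hydrogen readily, since the carbonyl oxygen could absorb the extra electron density. Against that, the forecaster argued that three single bonds would have to loosen at once and that a bond from nitrogen to hydrogen should be no weak one. The cost was therefore expected to lie above that of a simple hydrogen shift and below that of a plain homolysis. For the geometry, the forecaster assumed that the migrating hydrogen would be roughly midway between its two partners. It reasoned that C8-O7 would be the last to go in the electron flow, since its breaking should depend on the nitrile forming, and that this bond would be stretched well beyond its resting length. With the products expected to lie somewhat above the starting material and all bonds partly broken, the forecaster judged that the transition state would sit in the middle of the path.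

Now to the optimised structures, beginning with the hydrogen. The starting geometry has N9-H9 measuring 1.02 Å at the reactant end of the path. At the saddle point the calculation finds N9-H9 measuring 1.36 Å at the transition state, and the forecast of 1.25 Å for N9-H9 was 0.11 Å too short, which counts as a hit. On its other side the hydrogen faces the formyl carbon, with C3-H9 measuring 1.44 Å.

The next bond to ask about is the link between the imidate carbon and the oxygen. It starts with C8-O7 measuring 1.39 Å at the reactant end of the path and reaches C8-O7 measuring 2.46 Å at the transition state. The forecast of 1.85 Å for C8-O7 was 0.61 Å too short. The carbon-carbon bond to the formyl group shows C6-C3 measuring 1.76 Å.

How far has each bond come? A word on terms: by bond order is meant the Wiberg bond order in the IAO basis, by charge the IAO charge, at B3LYP-D3(BJ)/def2-SVP. On that scale C8-O7 has covered 90% of the way to its product bond order at the transition state, while N9-H9 has covered 59% of the way to its product bond order. For the other two, C6-C3 has covered 46% of the way to its product bond order and C3-H9 has covered 34% of the way to its product bond order. As for the sequence, along the path C8-O7 changes before N9-H9, and the path has a single stage. The forecaster's guess that C8-O7 would be the last to go does not hold. The overall measure is that on average the four forming and breaking bonds stand at 57% of their change in bond order at the transition state. On where the saddle point lies, the blind forecast that the transition state would be central holds: this is a central transition state.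

That leaves the energies, and for these what follows is electronic energy at ωB97M-V/def2-TZVP on geometries from B3LYP-D3(BJ)/def2-SVP in the gas phase wherever nothing else is named, with each barrier counted from the minimum at the reactant end of the path. The fragmentation comes with a reaction energy in electronic energy between the minima at the two ends of the path at ωB97M-V/def2-TZVP//B3LYP-D3(BJ)/def2-SVP in the gas phase that comes to 18.4 kcal/mol. For the climb, the optimisation method itself gives a barrier of 71.9 kcal/mol in electronic energy above the minimum at the reactant end of the path at B3LYP-D3(BJ)/def2-SVP in the gas phase. A second functional yields a barrier of 75.3 kcal/mol in electronic energy above the minimum at the reactant end of the path at M06-2X/def2-TZVP//B3LYP-D3(BJ)/def2-SVP in the gas phase. The reference method returns a barrier of 76.0 kcal/mol in electronic energy above the minimum at the reactant end of the path at ωB97M-V/def2-TZVP//B3LYP-D3(BJ)/def2-SVP in the gas phase. The blind forecast of 39.0 kcal/mol for the barrier in electronic energy above the minimum at the reactant end of the path at ωB97M-V/def2-TZVP//B3LYP-D3(BJ)/def2-SVP in the gas phase was 37.0 kcal/mol too low.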